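`C[N+:5](C)([CH2-:8])[CH2:2][CH3:6]`

Which bonds have to be made and broken among H6, C8, C6, C2 and N5 in `C[N+:5](C)([CH2-:8])[CH2:2][CH3:6]>>C[N:5](C)[CH3:8].[CH2:2]=[CH2:6]`?

The step drawn here, read from left to right, is an alpha',beta elimination of a free ammonium ylide over five centres, the ylide carbon taking the beta hydrogen, giving an alkene and a tertiary amine.

What is the starting molecule? In `[CH2-:8][N+:5](C)(C)[CH2:2][CH3:6]`, N5 bears a positive formal charge and C8, a methylene carbon bonded directly to N5, bears a negative one, and the molecule carries no net charge. An ethyl group stands on N5: C2 is its methylene carbon, C6 its methyl carbon, and H6 is one of the three hydrogens on C6.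

What changes at these atoms? H6-C8 forms, while H6-C6 and C2-N5 break. C6-C2 rises to a double bond.

What stands on the product side? There are two separate molecules, both without formal charges. One is the tertiary amine `C[N:5](C)[CH3:8]`, in which N5 is neutral and C8 is a methyl carbon bearing the former H6. The other is the alkene `[CH2:2]=[CH2:6]`, built from C2 and C6, each with two hydrogens.

A single level serves throughout, B3LYP-D3(BJ)/def2-SVP in the gas phase, for geometries and harmonic frequencies too; a reaction energy here is the product side's energy less the reactant side's, taken between the separate, relaxed molecules of the two sides; throughout this class one molecule becomes two. The electronic reaction energy of this step, -37.7 kcal/mol, becomes -41.0 kcal/mol with zero-point energy: the correction amounts to -3.3 kcal/mol. Every vibration keeps some energy even at absolute zero, its zero-point energy; one molecule ends as two, so some vibrations have turned into free motion, and the product side holds less zero-point energy. Over all 8,144 computed steps in which one molecule becomes two, whatever their class, none larger than 24 non-hydrogen atoms, the middle one of the corrections is -3.8 kcal/mol; four in five stay between -5.0 kcal/mol and -2.4 kcal/mol; a step of an unknown class can go by this: take 3.8 kcal/mol off its electronic reaction energy, give or take 1.4 kcal/mol. -3.4 kcal/mol is the median correction of 34 counted steps of this one class; four in five of them lie from -3.7 kcal/mol to -3.0 kcal/mol; this step's own correction lies inside that range. The class's rule gives a further step's reaction energy with zero-point energy as its electronic reaction energy less 3.4 kcal/mol, give or take 0.4 kcal/mol, as far as that range reaches from the median; the margins told here describe the correction's spread, not the reaction energy's accuracy. On this step the coarser rule gives -41.5 kcal/mol against -41.0 kcal/mol computed: 0.5 kcal/mol apart, inside the coarser rule's margin of 1.4 kcal/mol. By the class's rule the estimate is -37.7 kcal/mol less 3.4 kcal/mol, or -41.1 kcal/mol: a gap of 0.1 kcal/mol to the computed -41.0 kcal/mol, inside that rule's margin of 0.4 kcal/mol; here the class's rule comes nearer.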